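How high is the barrier of the step `C[CH:6]=[N+:5]=[N-:1].C1C[CH:3]=[C:9](C2OCCO2)C1>>C[C@H:6]1[N:5]=[N:1][C@:9]2(C3OCCO3)CCC[C@H:3]12`, and which of its several numbers does that word mean? C6 carries a methyl group and one hydrogen and is bonded to N5, while N1 is the terminal nitrogen of the diazo unit. C3 carries one hydrogen, and C9 carries the cyclic acetal group; both belong to a five-membered carbon ring. C6-C3 and N1-C9 are the two bonds that form, and C3-C9 and N5-C6 each drop to a single bond. The step drawn here, read from left to right, is a 1,3-dipolar cycloaddition of a diazo compound to an alkene.

The forecaster reasoned that the trisubstituted ring alkene lacked activation by conjugation. It expected that alkene and the methyl group on C6 to raise the barrier above that of a bare diazoalkane adding to a simple terminal alkene. The forecaster reasoned that exchanging two pi bonds for two sigma bonds should release energy, and it expected the fused bicycle with its new quaternary centre to give back part of the gain.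

The energy scale comes first. What follows is electronic energy at ωB97M-V/def2-TZVP on geometries from B3LYP-D3(BJ)/def2-SVP in the gas phase, with each barrier counted from the separated molecules, wherever nothing else is named. For the saddle point, the calculation gives an 11.4 kcal/mol barrier at ωB97M-V/def2-TZVP//B3LYP-D3(BJ)/def2-SVP in the gas phase, in electronic energy, above the separated molecules. The blind forecast of 22.0 kcal/mol for the barrier in electronic energy above the separated molecules at ωB97M-V/def2-TZVP//B3LYP-D3(BJ)/def2-SVP in the gas phase was 10.6 kcal/mol too high.

The bare electronic energy is the first kind of energy on the way. Zero-point energy is the vibrational energy that a molecule keeps even at absolute zero. With this term included, the step shows a 12.9 kcal/mol barrier at ωB97M-V/def2-TZVP//B3LYP-D3(BJ)/def2-SVP in the gas phase, in electronic energy with zero-point energy, above the separated molecules. Enthalpy comes next, with a 12.1 kcal/mol barrier at ωB97M-V/def2-TZVP//B3LYP-D3(BJ)/def2-SVP in the gas phase, in enthalpy, above the separated molecules. Free energy then brings a 26.5 kcal/mol barrier at ωB97M-V/def2-TZVP//B3LYP-D3(BJ)/def2-SVP in the gas phase, in free energy (harmonic, 1 atm), above the separated molecules. Low modes treated after Grimme give a 26.6 kcal/mol barrier at ωB97M-V/def2-TZVP//B3LYP-D3(BJ)/def2-SVP in the gas phase, in free energy (low modes after Grimme, 1 atm), above the separated molecules. A change of standard state leads to a 24.6 kcal/mol barrier at ωB97M-V/def2-TZVP//B3LYP-D3(BJ)/def2-SVP in the gas phase, in free energy (harmonic, 1 M), above the separated molecules and to a 24.7 kcal/mol barrier at ωB97M-V/def2-TZVP//B3LYP-D3(BJ)/def2-SVP in the gas phase, in free energy (low modes after Grimme, 1 M), above the separated molecules.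

The kind of energy now stays electronic, and the level of theory varies. Keeping the structures of the saddle point and of the minima on both sides as B3LYP-D3(BJ)/def2-SVP gave them, the barrier in electronic energy above the separated molecules in the gas phase is 7.4 kcal/mol at B3LYP-D3(BJ)/def2-SVP, 6.9 kcal/mol at B3LYP-D3(BJ)/6-31G(d), 10.4 kcal/mol at M06-2X/6-311+G(d,p), 7.3 kcal/mol at PBE0-D3(BJ)/def2-SVP and 11.4 kcal/mol at ωB97M-V/def2-TZVP. Each other level also stands against the level of the geometry. Set against B3LYP-D3(BJ)/def2-SVP, M06-2X/6-311+G(d,p)//B3LYP-D3(BJ)/def2-SVP raises the barrier, counted from the separated molecules, by 3.0 kcal/mol; both barriers are in electronic energy in the gas phase. Set against B3LYP-D3(BJ)/def2-SVP, B3LYP-D3(BJ)/6-31G(d)//B3LYP-D3(BJ)/def2-SVP moves the barrier, counted from the separated molecules, by 0.5 kcal/mol: the two values count as about the same; both barriers are in electronic energy in the gas phase. Set against B3LYP-D3(BJ)/def2-SVP, PBE0-D3(BJ)/def2-SVP//B3LYP-D3(BJ)/def2-SVP moves the barrier, counted from the separated molecules, by 0.1 kcal/mol: the two values count as about the same; both barriers are in electronic energy in the gas phase.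

The surrounding medium comes last. At B3LYP-D3(BJ)/def2-SVP, in electronic energy, a conductor-like polarizable continuum model of acetonitrile in place of the gas phase raises the barrier, counted from the separated molecules, by 1.1 kcal/mol, while at B3LYP-D3(BJ)/def2-SVP, in electronic energy, the SMD (solvation model based on density) continuum model of acetonitrile in place of the gas phase moves the barrier, counted from the separated molecules, by 0.9 kcal/mol: the two values count as about the same. At B3LYP-D3(BJ)/def2-SVP, in electronic energy, a conductor-like polarizable continuum model of toluene in place of the gas phase moves the barrier, counted from the separated molecules, by 0.7 kcal/mol: the two values count as about the same, while at B3LYP-D3(BJ)/def2-SVP, in electronic energy, the SMD (solvation model based on density) continuum model of toluene in place of the gas phase moves the barrier, counted from the separated molecules, by 0.9 kcal/mol: the two values count as about the same.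

The remaining question is where the step leads. The path ends with a reaction energy of -42.0 kcal/mol at ωB97M-V/def2-TZVP//B3LYP-D3(BJ)/def2-SVP in the gas phase, in electronic energy, between the minima at the two ends of the path. The geometry's own level gives a reaction energy of -34.3 kcal/mol at B3LYP-D3(BJ)/def2-SVP in the gas phase, in electronic energy, between the minima at the two ends of the path. The separated species show a reaction energy of -46.7 kcal/mol at ωB97M-V/def2-TZVP//B3LYP-D3(BJ)/def2-SVP in the gas phase, in electronic energy, between the separate, relaxed molecules of the two sides. The blind forecast of -33.0 kcal/mol for the reaction energy in electronic energy between the separate, relaxed molecules of the two sides at ωB97M-V/def2-TZVP//B3LYP-D3(BJ)/def2-SVP in the gas phase was 13.7 kcal/mol too high.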